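`C[c:11]1[n:7][cH:10][cH:8][n:4][n:6]1.C/[CH:5]=[CH:2]/CO>>C[C@:11]12[N:7]=[CH:10][C@H:8]([N:4]=[N:6]1)[C@@H:5](C)[C@@H:2]2CO`

`C[c:11]1[n:7][cH:10][cH:8][n:4][n:6]1.C/[CH:5]=[CH:2]/C=O>>C[C@@:11]12[N:7]=[CH:10][C@@H:8]([N:4]=[N:6]1)[C@H:5](C)[C@H:2]2C=O`

Taken from left to right as drawn, each of the two reactions is a Diels-Alder reaction of an azine with an alkene or allene.

The hydroxymethyl member and the formyl member have the same azine on the left-hand side, a six-membered ring of C11, N7, C10, C8, N4 and N6 with a methyl group on C11. Each member also has on that side an alkene with the double bond C2-C5 and a methyl group on C5. The right-hand side of each member is a single bicyclic molecule: C11 and C8 are its bridgeheads, linked by three two-atom bridges, N7-C10, N6-N4 and C2-C5. Two bonds stand on the right-hand side that the left-hand side lacks: C11-C2 and C8-C5 form. No pair of bonded atoms comes apart. C2-C5 drops to a single bond; C11-N6, C11-N7, N4-C8 and C10-C8 each drop to a single bond; N6-N4 and N7-C10 each rise to a double bond. The one group that is changed stands on C2: a hydroxymethyl group in the hydroxymethyl member, a formyl group in the formyl member. On the left-hand side it sits on the alkene carbon C2, an atom whose bonds change; on the right-hand side it sits on that same atom, now bonded to C11 and C5.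

The four reaction energies are electronic energies, computed at B3LYP-D3(BJ)/def2-SVP; two reaction energies within 1.0 kcal/mol of each other are too close to call; otherwise the more negative one is named as the lower; right-hand side less left-hand side, taken between the separate, relaxed molecules of the two sides: that is either member's reaction energy; reactants and products keep their gas-phase structures, and the solvent model is applied to these in a single-point calculation.

For the reaction energy in the gas phase the calculation returns -16.7 kcal/mol for the hydroxymethyl member and -8.1 kcal/mol for the formyl member; the two differ by 8.6 kcal/mol, with the hydroxymethyl member the lower.

The reaction energies in a conductor-like polarizable continuum model of toluene are -15.3 kcal/mol (the hydroxymethyl member) and -6.9 kcal/mol (the formyl member), so that the hydroxymethyl member lies 8.4 kcal/mol lower.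

The difference, the formyl member's reaction energy less the hydroxymethyl member's, is itself a reaction energy: that of a formal exchange, the formyl member's reaction run forwards and the hydroxymethyl member's run backwards.

From the gas phase to the conductor-like model of toluene, +1.4 kcal/mol is the shift of the hydroxymethyl member's reaction energy and +1.2 kcal/mol that of the formyl member's: the difference goes from +8.6 kcal/mol to +8.4 kcal/mol, a change of 0.2 kcal/mol.

From 277 reactions of this class 319 pairs were formed and counted: a reaction energy shifts by 0.9 kcal/mol in the median, a difference by 0.4 kcal/mol (sizes only); eight in ten differences change by 0.7 kcal/mol at most; ranking is possible in the gas phase for 233 pairs: in the conductor-like model of toluene the ranking comes out the same in 217, opposite in none, too close to call in 16; this pair is one of the pairs counted for the class.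

Looking ahead to the next pair of this class, the difference in the conductor-like model of toluene can be put equal to the one in the gas phase, a rule that is off by 0.7 kcal/mol or less eight times out of ten; the ranking is kept in 217 of 233 ranked pairs; one reaction energy alone shifts by 0.9 kcal/mol in the median, at least double the 0.4 kcal/mol of a difference; the counts compare one setting with the other and give no verdict on the continuum model.

This pair's own difference changes by 0.2 kcal/mol between the two settings, within the rule's 0.7 kcal/mol; and the hydroxymethyl member keeps the lower reaction energy from the gas phase to the conductor-like model of toluene.

How often such an estimate holds was counted on some computed cases of the class; for further cases it may hold less often.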